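Which bonds have to be made and broken in `O=[S@:5](c1ncco1)[O:9][CH2:7][C:3]#[CH:1]>>O=[S@@:5](c1ncco1)([CH:1]=[C:3]=[CH2:7])=[O:9]`?

The step drawn here, read from left to right, is a [2,3] rearrangement of a propargyl sulfinate to an allenyl sulfone.

What does each of these bonds join? C1-S5 forms between the terminal alkyne carbon C1 and the sulfur S5. C7-O9 breaks between the methylene carbon C7 and the oxygen O9 on sulfur.

What stands at the reacting atoms in the reactant? S5 carries a doubly bonded oxygen, O9, and the oxazole ring, attached through the ring carbon between nitrogen and oxygen. O9 is joined to C7, C7 to C3, and C3 to C1 by the triple bond. C1 bears one hydrogen and C7 two.

What stands there in the product? S5 has four neighbours: two doubly bonded oxygens, that ring carbon and C1. O9-S5 rises to a double bond. C3-C7 rises to a double bond. C1-C3 is triple in the reactant and double in the product, which gives the allene chain of C1, C3 and C7.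

What shape do the reacting atoms take at the saddle point? There they form a ring of five atoms: S5, O9, C7, C3 and C1.

Barriers are heights above the reactant at its lowest located minimum; no structure was relaxed in a solvent model: each such model acts on the gas-phase geometries as they are; one level serves throughout, B3LYP-D3(BJ)/def2-SVP, and the energies are electronic.

From the gas phase to a conductor-like polarizable continuum model of toluene this step's barrier goes from 34.1 kcal/mol to 33.1 kcal/mol, a shift of -1.0 kcal/mol with the change of medium.

Looking at all 79 counted steps of this class, the shifts centre on a median of -1.0 kcal/mol, with eight of ten inside -1.6 kcal/mol to -0.7 kcal/mol; this step belongs to those counted and lies within that span.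

For a further step that belongs to this class, the barrier in the gas phase less 1.0 kcal/mol serves as the estimate of the one in the conductor-like model of toluene; the margin on that is 0.6 kcal/mol, the span's greatest distance from the median; the margin tells how well the one medium's barrier can stand in for the other's, nothing on the continuum model's accuracy; more than half of the median shift is margin here (0.6 kcal/mol of 1.0 kcal/mol): the direction carries to a further step, the size much less so.

For the step at hand, 34.1 kcal/mol less 1.0 kcal/mol gives 33.1 kcal/mol, the very value computed in the conductor-like model of toluene, to the tenth; the barrier in the gas phase, left as it is, lies 1.0 kcal/mol from the value computed in the conductor-like model of toluene.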